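`COC(=O)[C@H]1[C@H](C(F)(F)F)[C@@H:8]2[N:9]=[N:4][C@@:7]1(C)[N:6]=[N:1]2>>COC(=O)[C@H]1[C@H](C(F)(F)F)[CH:8]=[N:9][N:4]=[C:7]1C.[N:1]#[N:6]`

`CC[C@@H]1[C@@H](C(=O)OC)[C@:7]2(C)[N:4]=[N:9][C@H:8]1[N:1]=[N:6]2>>CC[C@@H]1[C@@H](C(=O)OC)[C:7](C)=[N:4][N:9]=[CH:8]1.[N:1]#[N:6]`

The two reactions shown share their class: either one, taken from left to right as drawn, is a retro-Diels-Alder loss of dinitrogen from the bridged adduct of an azine and an alkene or allene.

Both members start from the same kind of cage, and the changes sit at the same labelled atoms. Bridgehead carbons C7 and C8 are joined by three bridges of two atoms each: N4 and N9, double-bonded to each other; N6 and N1, also double-bonded; and two saturated ring carbons. C7 carries a methyl group, and the ring carbon bonded to C7 carries the methyl ester group. On the right-hand side of each reaction stand two molecules: dinitrogen, made of N1 and N6, and a six-membered ring of C7, N4, N9, C8 and the two saturated carbons. The bonds C7-N6 and C8-N1 are gone. No bond joins a new pair of atoms. C7-N4 rises to a double bond, and so does C8-N9; N9-N4 drops to a single bond; N6-N1 rises to a triple bond. Between the members, one group changes: the trifluoromethyl member has a trifluoromethyl group where the ethyl member has an ethyl group. On the left-hand side that group sits on the ring carbon bonded to C8, next to an atom whose bonds change. On the right-hand side it sits on that same carbon, next to C8, which now holds one hydrogen and a double bond to N9.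

Right-hand side less left-hand side, taken between the separate, relaxed molecules of the two sides: that is either member's reaction energy; the four reaction energies are electronic energies, computed for the gas phase; a difference of 1.0 kcal/mol or less is too close to call; above that, the lower reaction energy is the more negative or less positive one; the structures of reactants and products were optimised once, at B3LYP-D3(BJ)/def2-SVP, and both levels use them.

At B3LYP-D3(BJ)/def2-SVP the reaction energy of the trifluoromethyl member is -34.0 kcal/mol and that of the ethyl member -32.2 kcal/mol; the trifluoromethyl member's reaction energy is the lower of the two, by 1.8 kcal/mol.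

The trifluoromethyl member's reaction energy at ωB97M-V/def2-TZVP amounts to -36.8 kcal/mol, the ethyl member's to -35.5 kcal/mol; the difference comes to 1.3 kcal/mol, and the lower value belongs to the trifluoromethyl member.

The difference, the ethyl member's reaction energy less the trifluoromethyl member's, is what a formal exchange would cost or give: the ethyl member's reaction forwards together with the trifluoromethyl member's backwards.

Putting ωB97M-V/def2-TZVP in place of B3LYP-D3(BJ)/def2-SVP shifts the trifluoromethyl member's reaction energy by -2.8 kcal/mol and the ethyl member's by -3.3 kcal/mol; the difference between the two changes by 0.5 kcal/mol, from +1.8 kcal/mol to +1.3 kcal/mol.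

For this class the count runs over 416 pairs, which draw on 385 reactions: 0.2 kcal/mol is the median size of a difference's change, 3.1 kcal/mol that of a reaction energy's shift; in eight pairs out of ten the change is 0.5 kcal/mol or less; of 191 pairs with a lower member at B3LYP-D3(BJ)/def2-SVP, that member is still the lower at ωB97M-V/def2-TZVP in 168, the other one in none, and the call is too close in 23; this pair was itself counted for the class.

Given a further pair from this class, no correction is applied: the difference at B3LYP-D3(BJ)/def2-SVP is taken over at ωB97M-V/def2-TZVP, and eight times out of ten that misses by 0.5 kcal/mol or less; the lower member stays the lower in 168 of 191 pairs that can be ranked; a difference changes by 0.2 kcal/mol in the median, a reaction energy on its own shifts by 3.1 kcal/mol: at least twice as much; the counts compare one setting with the other and give no verdict on either level.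

This pair: a change of 0.5 kcal/mol in the difference, within the 0.5 kcal/mol that covers eight pairs in ten; the ranking is the same both times: the trifluoromethyl member lies lower at B3LYP-D3(BJ)/def2-SVP and at ωB97M-V/def2-TZVP.

How often such an estimate holds was counted on some computed cases of the class; for further cases it may hold less often.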